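The open-chain reactant `FC(F)(F)[C:2](=[CH2:3])[N-:1][N+:9]#[C:5]C1CCC1` carries a trifluoromethyl group on C2 and a cyclobutyl group on C5. C2 also holds the methylene end, C3, through a double bond, and its other chain neighbour is N1, which has the formal negative charge. N1 is bonded to N9, which has the formal positive charge and is triply bonded to C5. C3 and C5 thus stand at the two ends of a chain of five atoms. The product is `FC(F)(F)[C:2]1=[N:1][N:9]=[C:5](C2CCC2)[CH2:3]1`, and its five-membered ring holds two neighbouring nitrogen atoms. The new bond as drawn is C5-C3, which forms in this step. In the drawing, C2-C3 drops to a single bond, N1-C2 rises to a double bond, and C5-N9 goes from a triple to a double bond, while both formal charges disappear. The step drawn here, read from left to right, is a 1,5-electrocyclisation of an N-vinyl nitrile imine.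

How high is the barrier to this closure? From which point is it counted, and what becomes of the number when that point moves? What do other levels give on the same structures? And how far does the path descend to the product?

What follows is electronic energy at ωB97M-V/def2-TZVP on geometries from B3LYP-D3(BJ)/def2-SVP in the gas phase, with each barrier counted from the reactant at its lowest located minimum, wherever nothing else is named. The calculation assigns the closure of C5-C3 a 15.6 kcal/mol barrier at ωB97M-V/def2-TZVP//B3LYP-D3(BJ)/def2-SVP in the gas phase, in electronic energy, above the reactant at its lowest located minimum.

And if the count starts at the minimum where the path itself begins? The computed saddle point then has a 16.6 kcal/mol barrier at ωB97M-V/def2-TZVP//B3LYP-D3(BJ)/def2-SVP in the gas phase, in electronic energy, above the minimum at the reactant end of the path.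

The level of theory is the next thing to vary. Keeping the structures of the saddle point and of the minima on both sides as B3LYP-D3(BJ)/def2-SVP gave them, the barrier in electronic energy above the reactant at its lowest located minimum in the gas phase is 20.2 kcal/mol at B3LYP-D3(BJ)/def2-SVP, 19.7 kcal/mol at M06-2X/def2-TZVP, 16.8 kcal/mol at ωB97X-D/6-311+G(d,p) and 15.6 kcal/mol at ωB97M-V/def2-TZVP. What does each of two levels do when set against the functional that supplied the geometries? With B3LYP-D3(BJ)/def2-SVP as the reference, M06-2X/def2-TZVP//B3LYP-D3(BJ)/def2-SVP moves the barrier, counted from the reactant at its lowest located minimum, by no more than 0.5 kcal/mol, in electronic energy in the gas phase: the two values count as about the same. With B3LYP-D3(BJ)/def2-SVP as the reference, ωB97X-D/6-311+G(d,p)//B3LYP-D3(BJ)/def2-SVP gives a barrier, counted from the reactant at its lowest located minimum, that is 3.4 kcal/mol lower, in electronic energy in the gas phase.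

The path ends at the ring. The step shows a -35.7 kcal/mol reaction energy at B3LYP-D3(BJ)/def2-SVP in the gas phase, in electronic energy, between the minima at the two ends of the path. The closure has a -45.9 kcal/mol reaction energy at ωB97M-V/def2-TZVP//B3LYP-D3(BJ)/def2-SVP in the gas phase, in electronic energy, between the minima at the two ends of the path.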